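Two reactions are compared, and the ketone partner is the same in both. The hydrogen member is drawn as `[CH:7]#[N+:3][O-:1].Cc1cccc([C:5](C)=[O:6])c1>>Cc1cccc([C@@:5]2(C)[O:1][N:3]=[CH:7][O:6]2)c1`. Here a nitrile oxide, with a formal positive charge on N3 and a formal negative charge on O1, meets a ketone whose carbonyl carbon C5 carries a methyl group and an aryl ring; that ring bears a methyl group of its own. The bromo member is drawn as `Br[C:7]#[N+:3][O-:1].Cc1cccc([C:5](C)=[O:6])c1>>Cc1cccc([C@@:5]2(C)[O:1][N:3]=[C:7](Br)[O:6]2)c1`. The one change is the group on C7: the hydrogen member has a hydrogen atom there, the bromo member a bromine atom. Two new bonds appear in the product, C7-O6 and O1-C5, while O6-C5 drops to a single bond and N3-C7 drops from a triple to a double bond. The product holds a ring of five atoms, with N3 between O1 and C7, and O6 between C7 and C5. The varied group stands directly on C7, an atom that gains a bond. The other new bond joins O1 and C5, and neither atom is bonded to C7.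

How high is the barrier with each group on C7? Does the distance at the bond to C7 differ between the members, and what happens at O1-C5? How do the two bonds compare within a member? Where does each step end?

The setting, unless another is named: electronic energy, ωB97M-V/def2-TZVP//B3LYP-D3(BJ)/def2-SVP, the gas phase, with a barrier measured from the separated molecules. Going from the hydrogen member to the bromo member lowers the barrier in electronic energy above the separated molecules at ωB97M-V/def2-TZVP//B3LYP-D3(BJ)/def2-SVP in the gas phase by 4.3 kcal/mol, from 17.1 kcal/mol to 12.8 kcal/mol.

The transition states come next, beginning with the bond at the changed atom, C7-O6. C7-O6 at the transition state of the bromo member, 1.93 Å, is longer than that bond at the transition state of the hydrogen member, 1.88 Å. The other new bond joins O1 to C5, and there O1-C5 at the transition state of the hydrogen member, 2.28 Å, is longer than that bond at the transition state of the bromo member, 2.24 Å. Inside the hydrogen member, C7-O6 at the transition state of the hydrogen member, 1.88 Å, is shorter than O1-C5, 2.28 Å. Inside the bromo member, C7-O6 at the transition state of the bromo member, 1.93 Å, is shorter than O1-C5, 2.24 Å.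

How much of each bond's change has taken place at the saddle point? Here bond orders are Wiberg bond orders in the IAO basis, at B3LYP-D3(BJ)/def2-SVP. The two members are about the same in the share of its change in bond order that C7-O6 has made and the share of its change in bond order that O1-C5 has made, all at the transition state. On the path as a whole, the transition state is early in both members. At the end of the step, the reaction energy in electronic energy between the separate, relaxed molecules of the two sides at ωB97M-V/def2-TZVP//B3LYP-D3(BJ)/def2-SVP in the gas phase for the bromo member, -42.3 kcal/mol, is lower than that for the hydrogen member, -35.8 kcal/mol. For the method that supplied the geometries, the barrier in electronic energy above the separated molecules at B3LYP-D3(BJ)/def2-SVP in the gas phase for the hydrogen member, 14.2 kcal/mol, is higher than that for the bromo member, 10.2 kcal/mol.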